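Atoms first, one at a time. I write down `C[C:2]1=[CH:1][NH:5][C:3](=O)[CH2:11]1>>[H]/[N:5]=[CH:1]/[C:2](C)=[CH:11]\[CH:3]=O`. I call it the first reaction. C2 is a ring carbon that bears the methyl group. C1 is its partner in the ring double bond and carries one hydrogen. N5 is the ring nitrogen, with one hydrogen of its own. C3 is the carbonyl carbon, bonded to N5 on one side and to C11 on the other. C11 is a methylene carbon, and H11 is one of its two hydrogens. C11 is also bonded to C2, which completes the ring. I count five ring atoms: four carbons and one nitrogen. The molecule is a cyclic amide with a double bond in the ring.

Then I write down `CCC[C@@H:4](C)[C:7]#[N:6]>>CCC[C@@H:4](C)[N+:6]#[C-:7]`. I call it the second reaction. C4 is a carbon with four different neighbours: a hydrogen, a methyl group, a propyl group and the cyano carbon. C7 is the cyano carbon. N6 is the cyano nitrogen, triply bonded to C7 and to nothing besides. The molecule is an open-chain nitrile. It has no ring and no oxygen.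

Back to the cyclic amide. What changes? C11-H11 breaks. C3-H11 forms. The hydrogen leaves the methylene carbon and lands on the carbonyl carbon next to it. N5-C3 breaks, and the ring is open. Three bonds along the chain are drawn anew. C2-C11 rises to a double bond. C2-C1 drops to a single bond. C1-N5 rises to a double bond. I check the product end by end. C3 now holds its oxygen, the former H11 and C11: an aldehyde group. N5 keeps its hydrogen and is doubly bonded to C1: an imine group. Between them stands C2 with its methyl group, doubly bonded to C11. So a ring with one amide has become a chain with an aldehyde at one end and an imine at the other. Neither group was there at the start. At the saddle point the reacting atoms form a ring of six atoms.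

Now the nitrile. C4-C7 breaks. C4-N6 forms. The cyano group keeps its triple bond as drawn and changes the end by which it holds on to C4. In the product N6 is bonded to C4 and carries a formal positive charge. C7 is the terminal atom and carries a formal negative charge. An isocyanide stands where the nitrile stood. The hydrogen, the methyl group and the propyl group on C4 are untouched. C4 is drawn as a stereocentre on both sides.

Where are the two alike? Each product is an isomer of its reactant. Each has a nitrogen among its named atoms. Each leaves a methyl group alone. Where do they part? The first reaction opens a ring; the second has none to open. The first has an oxygen, the second has none. The first breaks two bonds and forms one; the second breaks one and forms one. The first redraws a run of three bonds along its chain. The second ends with formal charges in its drawing, the first ends without any.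

Reading both drawings side by side, one or more of the bonds that form or break in the first reaction end at a hydrogen atom, in the second reaction none does; both start from one molecule and end as one. All barriers here stand at ωB97M-V/def2-TZVP on geometries from B3LYP-D3(BJ)/def2-SVP in the gas phase; each barrier is counted from the minimum at the reactant end of the path. Zero-point and thermal terms come from a frequency calculation at B3LYP-D3(BJ)/def2-SVP, at 298.15 K. For the first reaction, in kcal/mol: 59.3 in electronic energy, 56.3 with zero-point energy, 56.2 as an enthalpy, 56.2 as a free energy (harmonic, 1 atm), 56.4 as a free energy (low modes after Grimme, 1 M). The second reaction's barrier in kcal/mol: electronic energy 57.0; with zero-point energy 55.0; enthalpy 55.1; free energy (harmonic, 1 atm) 54.9; free energy (low modes after Grimme, 1 M) 55.0. From 1 atm to 1 M neither free-energy barrier moves: in each reaction one species becomes one saddle point. Apart from the standard state, the last step moves the first reaction's barrier by +0.2 and the second's by +0.1 kcal/mol: the low modes' treatment after Grimme.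

Setting the ring opening beside the cyano turn, the first reaction's barrier less the second's is +2.3 kcal/mol in electronic energy and +1.4 kcal/mol in free energy (low modes after Grimme, 1 M): the gap moves by no more than 1.0 kcal/mol. Now the hydrogen transfer beside the skeletal swap: adding zero-point energy moves the first reaction's barrier by -3.0 and the second reaction's by -2.0 kcal/mol: the first reaction's step is the lower by 1.0 kcal/mol. C11-H11 breaks in the ring opening, and off the drawings I count seven bonds to hydrogen in the cyclic amide and eleven in the nitrile; above 2,500 cm-1 the first reaction has seven modes in the reactant and six at the saddle point, the second eleven and eleven; in both the first count equals the number of bonds to hydrogen atoms. Sorting the bonds to hydrogen from everything else in each molecule, of the two zero-point steps the modes above 2,500 cm-1 give -4.2 in the first reaction and +0.2 kcal/mol in the second, 4.4 kcal/mol apart, the lower in the first reaction; all other modes together give +1.2 in the first and -2.2 kcal/mol in the second. For a hydrogen transfer set beside a skeletal swap, the zero-point step is the lower where a hydrogen is among the atoms whose bonds form or break, as in 79 of 100 pairs of this kind. The modes above 2,500 cm-1 are the stretches of the bonds to hydrogen; in the first reaction the hydrogen whose bond breaks has no such stretch at the saddle point, and that stretch's zero-point energy comes off the barrier. H11 travels from carbon to carbon in the ring opening, and -3.0 kcal/mol is the first reaction's zero-point step; the 830 reactions from one molecule, where a hydrogen goes from carbon to carbon, have a median of -3.7, with the first tenth at -5.2 and the last at -2.7 kcal/mol: it lies between the two tenths. For the nitrile, whose changing bonds join carbon to carbon and carbon to nitrogen, -2.0 kcal/mol is the second reaction's zero-point step; the 5,257 reactions from one molecule with no hydrogen among the atoms whose bonds form or break have a median of -1.9, with the first tenth at -3.3 and the last at -0.8 kcal/mol: it lies between the two tenths.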